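Which bonds change between the labelled atoms in the step `C[C:9](/[CH:1]=[N:8]/c1cccc(Cl)c1)=[N+:7]=[N-:5]>>C[c:9]1[cH:1][n:8](-c2cccc(Cl)c2)[n:5][n:7]1`, and how high is its barrier?

In the reactant, C9 carries a methyl group and a diazo group, whose central nitrogen N7 bears the formal positive charge and whose terminal nitrogen N5 bears the formal negative charge. C9 is also bonded to C1, a carbon that carries one hydrogen and stands in a double bond to the imine nitrogen N8. N8 in turn carries a phenyl ring with a chlorine atom in the meta position. The step drawn here, read from left to right, is a ring closure of an alpha-diazoimine to a 1,2,3-triazole.

The atoms N5, N7, C9, C1 and N8 make up an open chain of five atoms, with the terminal nitrogen of the diazo group at one end and the imine nitrogen at the other. One bond forms: the new bond N8-N5 joins the two ends of that chain. N8-C1 drops to a single bond. C1-C9 rises to a double bond. C9-N7 drops to a single bond. N7-N5, drawn as a double bond in the reactant, stays between the same two nitrogens and becomes a bond of the new ring. No atom is lost. The product is a five-membered ring of C9, C1, N8, N5 and N7, drawn with no formal charges: N8 now bears the chlorophenyl group and two ring bonds, C1 keeps its hydrogen, C9 keeps the methyl group, and N5 and N7 bear no substituent.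

Gas phase, electronic energies, barriers from the minimum at the reactant end of the path; the geometries come from B3LYP-D3(BJ)/def2-SVP. At M06-2X/def2-TZVP this step's barrier is 11.3 kcal/mol, at ωB97M-V/def2-TZVP 9.1 kcal/mol: a move by -2.2 kcal/mol. Of its class 31 steps are computed alike: for them that move has a median of -2.2 kcal/mol, and eight of ten lie between -2.3 kcal/mol and -2.2 kcal/mol: this step lies at the upper edge of that span. Add the class's median to a barrier at M06-2X/def2-TZVP: in eight of ten or more of these steps the sum lay within 0.1 kcal/mol of the barrier at ωB97M-V/def2-TZVP; on a next step of the class allow for as much. On this step itself 11.3 kcal/mol with the median added gives 9.1 kcal/mol, 0.0 kcal/mol from the 9.1 kcal/mol at ωB97M-V/def2-TZVP: within that allowance; with nothing added the two barriers lie 2.2 kcal/mol apart; this step is itself among the 31 steps counted.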